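Which groups sit at the reacting atoms of `N#CC[C:7]1=[CH:2]CCC[C@H:6]1[N:1]=[N+:9]=[N-:4]>>N#CC[C:7]1=[CH:6]CCC[C@@H:2]1[N:4]=[N+:9]=[N-:1]`? C6 carries an azide group, bound through N1, and one hydrogen. Its ring neighbour C7 carries a cyanomethyl group and is drawn double to C2, which carries one hydrogen.

The step drawn here, read from left to right, is a [3,3]-sigmatropic shift of an allylic azide (Winstein rearrangement). The two sides of this step are mirror images of one molecule, which a drawing without stereo marks does not show: the step is degenerate.

What is the skeleton? It is a carbocycle of six atoms with one carbon-carbon double bond. C2 and C6 are linked on the far side through three methylene groups.

Which bonds to nitrogen change? N4-C2 forms, and N1-C6 breaks.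

Which bonds between the carbons change? C7-C2 drops to a single bond, and C6-C7 rises to a double bond.

What becomes of the two outer nitrogens? N1 is bound to carbon in the reactant and is the terminal nitrogen of the azide group in the product. N4 is the terminal nitrogen in the reactant and is bound to carbon in the product.

What stands at the two ends of the product's allyl unit? C2 carries the azide group and one hydrogen, and C6 carries one hydrogen and is drawn double to C7.

The structures are the gas-phase ones throughout, and a solvent model is laid on them in single-point calculations; every barrier is taken from the reactant at its lowest located minimum; all barriers rest on electronic energies from B3LYP-D3(BJ)/def2-SVP. This step's barrier is 24.7 kcal/mol in the gas phase and 23.6 kcal/mol in a conductor-like polarizable continuum model of toluene; the shift with the change of medium is -1.1 kcal/mol. In the class as counted, 140 steps, this change of medium moves the barrier by -0.9 kcal/mol in the median; -1.4 kcal/mol to -0.4 kcal/mol covers eight of ten steps; this step does not belong to those counted and lies within that span; like most steps that carry a note of their own, this step was left out of the count. With a further step of the class in view, its barrier in the gas phase less 0.9 kcal/mol stands for the one in the conductor-like model of toluene; the margin on that is 0.5 kcal/mol (so far does the span reach from its median); the margin takes up the spread of the shift: how near a continuum model comes to a real solvent is another matter; with 0.5 kcal/mol of margin on 0.9 kcal/mol, eight cases of ten share the sign of the shift, while its size runs from -1.4 kcal/mol to -0.4 kcal/mol. Taking this step as the case, 24.7 kcal/mol less 0.9 kcal/mol is 23.8 kcal/mol; the barrier computed in the conductor-like model of toluene is 23.6 kcal/mol, a distance of 0.2 kcal/mol, inside the margin; without the 0.9 kcal/mol of the rule the gap is 1.1 kcal/mol.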